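`C=[CH:1][O:7][NH:6]N`

The bonds to be made and broken lie among C1, O7 and N6 in `C=[CH:1][O:7][NH:6]N>>C=[CH:1][N@@H+:6](N)[O-:7]`. A class here gathers steps in which the same bonds change; in this step a carbon-nitrogen bond forms and a carbon-oxygen bond breaks; its fellow members are steps that start from one molecule, from two public data sets, recomputed here. Membership goes by the changing bonds and by which of them share an atom, not by what else the molecule bears; the largest member has 10 non-hydrogen atoms.

What is the reactant? It is an open chain of five non-hydrogen atoms with no formal charge. A vinyl group stands on O7 through C1, which carries one hydrogen and a double bond to a terminal methylene carbon. O7 has two neighbours, C1 and N6. N6 carries one hydrogen and an unlabelled amino nitrogen, which ends the chain.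

Where do the changes fall? Both fall on C1, the atom that the two bonds share: N6-C1 forms, C1-O7 breaks, and the vinyl group passes from O7 to its neighbour N6.

What is new in the product? N6 now bears four different substituents: the vinyl carbon C1, O7, the amino nitrogen and a hydrogen. It carries a formal positive charge and is drawn with a defined configuration. O7 has N6 as its sole neighbour and carries a formal negative charge, and the two charges stand on adjacent atoms of a molecule that is neutral overall.

Electronic energies in the gas phase, barriers from the minimum at the reactant end of the path; both levels on geometries from B3LYP-D3(BJ)/def2-SVP. This step's barrier reads 59.5 kcal/mol at B3LYP/def2-SVP and 59.6 kcal/mol at B3LYP-D3(BJ)/def2-SVP, a move by +0.1 kcal/mol. Over 120 steps of the class, computed alike, that change has a median of -0.8 kcal/mol; its middle eight tenths run from -1.8 kcal/mol to -0.2 kcal/mol: this step lies over the upper end of that span. Here the allowance outweighs the class's median move, -0.8 kcal/mol; the barrier at B3LYP-D3(BJ)/def2-SVP of a next step computed alike is estimated by its barrier at B3LYP/def2-SVP with the class's median added, give or take 1.0 kcal/mol: in the class itself that held for eight of ten or more of the steps. Left as it stands, this step's 59.5 kcal/mol at B3LYP/def2-SVP lies 0.1 kcal/mol from its barrier at B3LYP-D3(BJ)/def2-SVP; with the median added the sum reads 58.7 kcal/mol and misses by 0.9 kcal/mol: within the allowance; for this one step adding the median widens the miss; that allowance is the span's longer side from the median: a step can lie beyond the end nearer the median and within the allowance. The 120 steps counted include this step.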